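`C#[C:5][NH:9][C:1](N)=[O:6]`

An ethynyl group and a carbonyl carbon flank N9 in the step `C#[C:5][NH:9][C:1](N)=[O:6]>>[H]/[N:9]=[C:1](\N)[O:6][C:5]#C`. A class here gathers steps in which the same bonds change; in this step a carbon-oxygen bond forms, a carbon-nitrogen bond breaks, a carbon-nitrogen single bond becomes a double bond and a carbon-oxygen double bond becomes a single bond; its fellow members are steps that start from one molecule, from two public data sets, recomputed here. For the class it counts which bonds change and which of them share an atom, nothing else in the molecule; no member has more than 10 non-hydrogen atoms. The reactant is ethynylurea, an open-chain molecule with a urea core and the ethynyl group on one of its two nitrogens. N9 carries one hydrogen and has two carbon neighbours: C5, the inner carbon of the triple bond, and C1, the carbonyl carbon. C5 carries no hydrogen; its neighbours are N9 and the terminal alkyne carbon, which bears one hydrogen. C1 is bonded to three heteroatoms: N9, the doubly bonded O6 and the nitrogen of an unsubstituted amino group. The ethynyl group passes from N9 to O6 in this step. C5-O6 forms and N9-C5 breaks. N9-C1 rises to a double bond and C1-O6 drops to a single bond. At the saddle point, C5, N9, C1 and O6 form a ring of four atoms. The product is an isourea, with the ethynyl group on O6 and N9 as an imine nitrogen that bears one hydrogen. Geometries from B3LYP-D3(BJ)/def2-SVP; on them electronic energies in the gas phase, barriers from the minimum at the reactant end of the path. At M06-2X/def2-TZVP this step's barrier is 66.9 kcal/mol, at ωB97M-V/def2-TZVP 64.8 kcal/mol: a move by -2.1 kcal/mol. Eight of ten of the 122 steps of its class computed alike show a move between -3.6 kcal/mol and -1.6 kcal/mol, with a median of -2.3 kcal/mol: this step lies inside that span. The barrier at ωB97M-V/def2-TZVP of a next step computed alike is estimated by its barrier at M06-2X/def2-TZVP with the class's median added, give or take 1.3 kcal/mol: it held in eight of ten or more of these steps. With nothing added this step's barriers at M06-2X/def2-TZVP and at ωB97M-V/def2-TZVP lie 2.1 kcal/mol apart; the class's median added gives a sum of 64.6 kcal/mol, 0.2 kcal/mol away: within the allowance. This step is itself among the 122 steps counted.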